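Read the drawing before anything else: `Clc1c[c:8]c(OC[CH:1]=[CH2:5])cc1Nc1cc(nc(n1)-c1cccnc1)C(F)(F)F>>[CH2:5][C@@H:1]1[c:8]2cc(Cl)c(cc2OC1)Nc1nc(nc(C(F)(F)F)c1)-c1cnccc1`. C8 is a carbon of the benzene ring that bears the chlorine, and it carries the unpaired electron. One neighbour of C8 is the ring carbon holding the oxygen of the allyloxy group; the other neighbour holds only hydrogen. Next along from that hydrogen-bearing carbon sits the one with the chlorine. Across the ring from C8 stands the nitrogen that links this ring to the pyrimidine, which carries a trifluoromethyl group and a pyridine ring. In the side chain, the oxygen is bonded to a methylene carbon, and that carbon to C1, which has a double bond to the terminal carbon C5.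

The drawing asks for two changes: C1-C8 forms, and C5-C1 becomes single. In the product, the unpaired electron sits on C5. The change drawn is an attack of an aryl radical on an allyl group that makes a five-membered ring.

How far apart are C1 and C8 at the saddle point, and how long is C5-C1 there? The calculation shows a C1-C8 separation of 2.31 Å at the saddle and a C5-C1 distance of 1.34 Å at the transition state. On either side of that picture stand a C5-C1 distance of 1.32 Å at the path's start and a C5-C1 distance of 1.48 Å at the end of the path. The closed ring shows C1-C8 of length 1.52 Å at the end of the path.

How large is the barrier, and where does the step finish? Behind both geometries and energies stands a neural network potential named OrbMol v2. For the energies, gas-phase electronic energy is meant, counted from the path's first minimum. The climb is small enough to state in one figure: the calculation yields a barrier that comes to 2.3 kcal/mol. The balance of the step is a reaction energy of -34.7 kcal/mol from one end of the path to the other. The barrier belongs to a single starting conformer. The potential approximates ωB97M-V/def2-TZVPD.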